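The bonds to be made and broken are read from the labelled atoms of the reaction `C[c:6]1[cH:2][cH:9]c(=O)o[cH:8]1.CN(C)C(=O)[C:3]#[CH:1]>>CN(C)C(=O)[C:3]1=[CH:1][C@H:8]2OC(=O)[C@@H:9]1[CH:2]=[C:6]2C`. The step drawn here, read from left to right, is a Diels-Alder reaction of a 2-pyrone with an alkyne. Two carbon-carbon bonds form, C9-C3 and C8-C1. No bond breaks as drawn; four bonds change order. The pyrone is a six-membered ring of five carbons and one oxygen. Going round it from the ring oxygen, C8 carries a hydrogen and is double-bonded to C6; C6 carries a methyl group and is joined by a single bond to C2; C2 carries a hydrogen and is double-bonded to C9; C9 carries a hydrogen and is joined to the carbonyl carbon, which is bonded to the ring oxygen. The four carbons C8, C6, C2 and C9 make up the diene, and its ends are C8 and C9. The alkyne is terminal: C1 carries a hydrogen, and C3 carries the dimethylamide group through that group's carbonyl carbon. C9-C3 joins the diene end on the carbonyl side to the alkyne carbon with the amide. C8-C1 joins the diene end on the ring-oxygen side to the alkyne carbon with the hydrogen. Within the diene, C9-C2 drops to a single bond, C6-C8 drops to a single bond, and C2-C6 rises to a double bond. The triple bond C3-C1 becomes a double bond. The product holds a new six-membered carbon ring of C9, C3, C1, C8, C6 and C2, bridged across C8 and C9 by the intact lactone link of oxygen and carbonyl carbon. C8 and C9 now carry four single bonds each, one of them to hydrogen. Electronic energies in the gas phase, barriers from the separated molecules; both levels on geometries from B3LYP-D3(BJ)/def2-SVP. From M06-2X/def2-TZVP to ωB97M-V/def2-TZVP this step's barrier goes from 18.5 kcal/mol to 17.8 kcal/mol: by -0.7 kcal/mol. Eight of ten of the 30 steps of its class computed alike show a move between -1.0 kcal/mol and -0.2 kcal/mol, with a median of -0.6 kcal/mol: this step lies inside that span. In eight of ten or more of these steps the class's median, added to the barrier at M06-2X/def2-TZVP, gave the barrier at ωB97M-V/def2-TZVP to within 0.4 kcal/mol: on a next step of the class computed alike allow for that much. This step's own sum, 17.9 kcal/mol, misses its barrier at ωB97M-V/def2-TZVP by 0.1 kcal/mol: within the allowance; taken as it is, the barrier at M06-2X/def2-TZVP misses that at ωB97M-V/def2-TZVP by 0.7 kcal/mol; this step is one of the 30 steps counted.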